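`C/[N+:9]([CH2-:7])=[CH:2]\C#N.C/[CH:6]=[CH:4]/C=O`

Start with the partners as drawn. In `[CH2-:7]/[N+:9](C)=[CH:2]/C#N` the nitrogen N9 carries a methyl group and two carbon ends: C7 is a plain methylene end, and C2 bears a cyano group. The other partner has a carbon-carbon double bond between C6 and C4, with a methyl group on C6. The formyl member uses `C/[CH:6]=[CH:4]/C=O` and the cyano member uses `C/[CH:6]=[CH:4]/C#N`. The one change stands on C4, an atom that gains a bond. C2-C4 forms there, C7-C6 forms at the other end, and a ring closes through N9. C4-C6 drops to a single bond, and so does N9-C2. Nothing else differs between the two members.

The forecaster reasoned that the nitrogen partner would give electrons to the alkene. It argued that the barrier should depend mainly on how low the alkene's empty orbital sat and how strongly the group on C4 pulled charge away. The forecaster thought that a formyl group would lower that orbital more than a cyano group and would carry more negative charge on its oxygen. The forecaster pictured the formyl carbon overlapping with the nitrogen partner near N9 and C2. A linear cyano group would offer that contact only weakly. It concluded that the formyl member should have the lower barrier and it named a size for the gap.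

Unless something else is named, an energy here is an electronic energy at ωB97M-V/def2-TZVP on geometries from B3LYP-D3(BJ)/def2-SVP in the gas phase, and a barrier is counted from the separated molecules. The blind forecast that the formyl member would have the lower barrier holds: the barrier in electronic energy above the separated molecules at ωB97M-V/def2-TZVP//B3LYP-D3(BJ)/def2-SVP in the gas phase for the cyano member, 0.9 kcal/mol, is higher than that for the formyl member, -2.0 kcal/mol. As for the size of the gap, the blind forecast of 3.0 kcal/mol for the gap by which the formyl member would lie below the other, both barriers taken in electronic energy above the separated molecules at ωB97M-V/def2-TZVP//B3LYP-D3(BJ)/def2-SVP in the gas phase, came out 0.1 kcal/mol too large, which counts as a hit. In the calculation, the barrier in electronic energy above the separated molecules at ωB97M-V/def2-TZVP//B3LYP-D3(BJ)/def2-SVP in the gas phase of the cyano member lies 2.9 kcal/mol above that of the formyl member.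

Now the two transition states, bond by bond. Bond orders are Wiberg bond orders in the IAO basis, at B3LYP-D3(BJ)/def2-SVP. The bond to ask about next is C2-C4, the one that forms at the atom bearing the varied group. C2-C4 at the transition state of the cyano member, 2.60 Å, is shorter than that bond at the transition state of the formyl member, 2.70 Å. C2-C4 stands at 13% of its change in bond order at the transition state of the formyl member, and C2-C4 stands at 18% of its change in bond order at the transition state of the cyano member.

The other new bond is C7-C6, between the methylene end and the carbon bearing the methyl group. The two members are about the same in the C7-C6 distance and the share of its change in bond order that C7-C6 has made, all at the transition state. Within the formyl member, C7-C6 at the transition state of the formyl member, 2.26 Å, is shorter than C2-C4, 2.70 Å, and at the transition state of the formyl member, C7-C6 is further along than C2-C4. Within the cyano member, C2-C4 at the transition state of the cyano member, 2.60 Å, is longer than C7-C6, 2.27 Å. The transition state is early in both members.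

Where the step ends, the reaction energy in electronic energy between the separate, relaxed molecules of the two sides at ωB97M-V/def2-TZVP//B3LYP-D3(BJ)/def2-SVP in the gas phase for the formyl member, -58.8 kcal/mol, is higher than that for the cyano member, -60.3 kcal/mol.

And how does the C2-C4 distance at the transition state stand beside the barrier?

In this pair the lower barrier in electronic energy above the separated molecules at ωB97M-V/def2-TZVP//B3LYP-D3(BJ)/def2-SVP in the gas phase goes with the longer C2-C4 distance at the transition state.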